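Which bonds are new and which are gone in the step `Fc1cccc([C:2](=[O:5])[N-:8][N+:9]#[C:1]c2ccccc2)c1>>Fc1cccc(-[c:2]2[o:5][c:1](-c3ccccc3)[n:9][n:8]2)c1`, and where does this step stand within its class? As drawn, from left to right, this step is a ring closure of an N-acyl nitrile imine to a 1,3,4-oxadiazole. On the left, C1 carries an unsubstituted phenyl group, and C2 carries a fluorophenyl group whose fluorine stands meta to the ring carbon bonded to C2. C2 is the carbonyl carbon, with O5 as its oxygen, and its third neighbour is N8. N8 bears the formal negative charge and N9 the formal positive charge, and the molecule as a whole is neutral. C1 has two neighbours, the phenyl carbon and N9, and O5 has one, C2. The atoms O5, C2, N8, N9 and C1 make an open chain with O5 and C1 at its ends. The product is a neutral molecule with no formal charges, a five-membered ring of O5, C2, N8, N9 and C1. It has one new bond, C1-O5, which closes the ring, and no bond between the labelled atoms is gone. With the ring written in alternating single and double bonds, C2-O5 drops to a single bond and N8-C2 rises to a double bond. C1-N9, drawn triple on the left, drops to a double bond. O5 now has two neighbours, C1 and C2, and C1 has three: O5, N9 and the phenyl carbon. Electronic energies in the gas phase are used throughout; one set of geometries, optimised at B3LYP-D3(BJ)/def2-SVP, serves both levels; each reaction energy is taken between the reactant and the product, each at its lowest located minimum. For this step the calculation gives a reaction energy of -31.7 kcal/mol at B3LYP-D3(BJ)/def2-SVP and of -40.2 kcal/mol at ωB97M-V/def2-TZVP: the reaction energy shifts by -8.5 kcal/mol. Among the 134 steps counted for this class, the shift has a median of -8.9 kcal/mol, eight of ten from -9.7 kcal/mol to -8.1 kcal/mol; this step, one of those counted, lies inside that span. For a further step of this class, the estimate of the reaction energy at ωB97M-V/def2-TZVP is the value at B3LYP-D3(BJ)/def2-SVP less 8.9 kcal/mol, allowing 0.8 kcal/mol, that span's farthest reach from its median; what the margin covers is the shift's spread among the counted steps, not the error of either level. Applied to this step, the rule turns -31.7 kcal/mol into -40.6 kcal/mol (less 8.9 kcal/mol), against -40.2 kcal/mol at ωB97M-V/def2-TZVP, 0.4 kcal/mol away, inside the margin.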